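In the reactant `C[C:9](C)([C:4]#N)[C@:7](C)(O)[CH:1]=O` two neighbouring carbon atoms without hydrogen carry everything that matters. C9 bears two methyl groups and the cyano group, whose carbon is C4. C7 bears one methyl group, a hydroxyl group and the formyl group, whose carbon is C1. The products are the enol `C[C:9](C)=[C:7](C)O` and the small fragment `N#[C:4][CH:1]=O`, in which the cyano carbon is bonded directly to the formyl carbon. Reading one side against the other gives the list of changes. C7-C1 breaks. C9-C4 breaks. C1-C4 forms, and it joins the two groups that leave. C7-C9 rises to a double bond in the enol. The atoms C9, C4, C1 and C7 are thus linked in a closed loop, and at the transition state the reacting atoms form a ring of four atoms.

What would one expect from these structures alone? The forecaster pictured an electron flow around the ring, in which the departing cyano group would hand its in-plane lone pair to the carbonyl carbon. The forecaster reasoned that this group could leave and attack without severe orbital twisting, so that one saddle should suffice and no charged intermediate would be needed. On the sequence, the forecaster argued that the hydroxyl lone pair would support positive character at C7 as the formyl group pulls away. It reasoned further that the aldehyde carbon should be a weak electrophile until the cyano group is almost free (a mistaken premise, since an aldehyde carbon is a good electrophile from the start), so that C7-C1 should stretch ahead of the closing of C1-C4. The forecaster thought that an exchange of bonds through a four-centre arrangement should be costly, and it guessed a barrier on that ground. The forecaster assumed a reaction energy close to zero or somewhat positive, so that the transition state should lie about midway.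

Two conventions are needed for the walk along the path: energies are given in electronic energy at B3LYP-D3(BJ)/def2-SVP in the gas phase, unless something else is named, and a barrier is counted from the minimum at the reactant end of the path, and bond orders are Wiberg bond orders in the IAO basis. The place to look is just past the top, where all three ring bonds that form or break can be compared: at 50% of the stretch of the path in which the bonds change the electronic energy at B3LYP-D3(BJ)/def2-SVP in the gas phase is 67.4 kcal/mol above the minimum at the reactant end of the path, with C1-C4 at 1.70 Å (bond order 0.71), C7-C1 at 1.65 Å (0.75), C9-C4 at 2.14 Å (0.23). As for the saddle point itself, the transition state comes at 47% of the stretch of the path in which the bonds change. For the climb the calculation gives a 67.8 kcal/mol barrier in electronic energy above the minimum at the reactant end of the path at B3LYP-D3(BJ)/def2-SVP in the gas phase. A single-point energy on the same geometries gives a 72.0 kcal/mol barrier in electronic energy above the minimum at the reactant end of the path at ωB97M-V/def2-TZVP//B3LYP-D3(BJ)/def2-SVP in the gas phase. The blind forecast of 45.0 kcal/mol for the barrier in electronic energy above the minimum at the reactant end of the path at B3LYP-D3(BJ)/def2-SVP in the gas phase came out 22.8 kcal/mol too low. As to where the top lies, the blind forecast that the transition state would be central holds: judged by how far the bond changes have come, the transition state is central.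

The next thing to follow is how the two fragments come apart, which shows in the bond of the formyl carbon to C7 and in the new bond within the small fragment. Near the product end of the stretch, at 99% of the stretch of the path in which the bonds change the electronic energy at B3LYP-D3(BJ)/def2-SVP in the gas phase is 34.1 kcal/mol above the minimum at the reactant end of the path, with C1-C4 at 1.46 Å (bond order 1.01), C7-C1 at 2.26 Å (0.16), C9-C4 at 2.57 Å (0.02). The markers of each bond's progress then fix the sequence. C1-C4 reaches half of its change at 40% of the stretch of the path in which the bonds change. C7-C1 reaches half of its change at 69% of that stretch. The sequence of these two bonds: the blind forecast that C7-C1 would change before C1-C4 along the path does not hold: along the path C7-C1 lags behind C1-C4. For the cyano group's old bond, along the path C9-C4 changes before C7-C1. Concerning the profile as a whole, the blind forecast that the path would run in one stage holds: the path runs in one stage.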